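`CC(=O)[CH:3]=[N+:7]=[N-:4].C/[CH:6]=[CH:5]/CO`

An acetyl group and a hydrogen sit on C3 of the diazo compound `CC(=O)[CH:3]=[N+:7]=[N-:4]`. On the alkene `C/[CH:6]=[CH:5]/CO`, C6 bears a methyl group and a hydrogen, and C5 bears a hydroxymethyl group and a hydrogen. The whole step reads `CC(=O)[CH:3]=[N+:7]=[N-:4].C/[CH:6]=[CH:5]/CO>>CC(=O)[C@@H:3]1[N:7]=[N:4][C@H:6](C)[C@H:5]1CO`. As drawn, from left to right, this step is a 1,3-dipolar cycloaddition of a diazo compound to an alkene.

What does each molecule offer at its reacting atoms? In the diazo compound, C3 is doubly bonded to N7, and N7 is doubly bonded to N4. As drawn, N7 carries the formal positive charge and N4 the formal negative charge, and the chain of three atoms ends at C3 and N4. The alkene offers the C5-C6 double bond, drawn trans. Its hydroxyl oxygen stands on the methylene carbon attached to C5, one atom away from the reacting carbon.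

Which new bonds join the two molecules? Two bonds form: C3-C5 and N4-C6. The carbon end of the chain takes the alkene carbon with the hydroxymethyl group, and the nitrogen end takes the alkene carbon with the methyl group.

What becomes of the bonds already there? C3-N7 drops to a single bond, and C5-C6 drops to a single bond. N7-N4 is drawn as a double bond on both sides of the arrow. No atom leaves.

What shape do the reacting atoms take at the saddle point? There they form a ring of five atoms, with the acetyl carbonyl group turned s-trans to the C3-N7 bond.

What is new in `CC(=O)[C@@H:3]1[N:7]=[N:4][C@H:6](C)[C@H:5]1CO`? It holds a five-membered ring, closed by the two new bonds, and neither N7 nor N4 has a formal charge. C3, C5 and C6 are stereocentres, each with the configuration drawn.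

Geometries from B3LYP-D3(BJ)/def2-SVP; on them electronic energies in the gas phase, barriers from the separated molecules. At B3LYP-D3(BJ)/def2-SVP this step's barrier is 11.3 kcal/mol, at B3LYP-D3(BJ)/def2-TZVP 16.4 kcal/mol: a move by +5.1 kcal/mol. That move has a median of +2.9 kcal/mol in its class (633 steps computed alike) and runs from +2.1 kcal/mol to +4.3 kcal/mol in eight of ten: this step lies over the upper end of that span. For a next step of this class computed alike: add the class's median to the barrier at B3LYP-D3(BJ)/def2-SVP and allow for 1.4 kcal/mol: so near the sum came to the barrier at B3LYP-D3(BJ)/def2-TZVP in eight of ten or more of these steps. For this step the sum did not come within the allowance: 14.2 kcal/mol, 2.2 kcal/mol from its barrier at B3LYP-D3(BJ)/def2-TZVP.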